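The forecaster saw the structures and the bonds that change. It saw no number from the calculation. I start where it started, with the step as drawn: `COc1c2[C@H](N(CCc2ccc1)C(=O)C[N:6](C[C@H](O)C)CCC[CH2:1][Br:7])C1CCCCC1>>C1N([C@H](C2CCCCC2)c2c(C1)cccc2OC)C(=O)C[N+:6]1(CCC[CH2:1]1)C[C@@H](C)O.[Br-:7]`.

As drawn, the step is a displacement of bromide by an amine of the same chain, which closes a ring.

I read the drawing first. In the reactant, N6 carries three carbon arms, and C1 sits at the end of one of them, bonded to Br7. N6-C1 forms and C1-Br7 breaks. The product has a five-membered ring with a positive nitrogen in it, and bromide stands apart. That is all the drawing gives me.

Now the forecaster's reasoning. The forecaster reasoned that a neutral molecule would give a separated cation and anion here. The forecaster argued that nothing in the gas phase would cover that developing charge, and that this would push the barrier up. It judged that the tether would place N6 well for the ring closure. The forecaster judged N6 to be a moderate nucleophile, and it judged C1 to be open to attack with bromide as a good leaving group. The forecaster expected the hydroxyl group on the side arm to swing toward the departing bromide. It expected the polarised amide group to sit near the growing positive charge on nitrogen. The forecaster thought that both effects should lower the barrier noticeably. It guessed one figure for that barrier. The forecaster reasoned that charge separation would need a strongly stretched carbon-bromine bond at the saddle point. It expected the forming N6-C1 bond to be fairly short there.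

I turn to the calculation.

Behind the energies and structures stands the neural network potential OrbMol v2.

Energies are gas-phase free energy (Grimme's treatment of low modes, 298 K, 1 atm), counted from the starting minimum.

I note the whole step once: it has a reaction energy of -3.0 kcal/mol, from start to end of the path, the products lying together as an ion pair.

Now the height. This step has a 25.1 kcal/mol barrier. The blind forecast of 24.0 kcal/mol for the barrier lies 1.1 kcal/mol under the calculated value. The path was followed from one starting conformer.

I go to the saddle point itself. Wiberg bond orders were computed with GFN2-xTB. There I read a bond order of 0.33 for N6-C1 in the transition state and a bond order of 0.55 for C1-Br7.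

Lengths come next, and I take the breaking bond. The reactant has C1-Br7 measuring 1.96 Å at the path's start. The saddle point has C1-Br7 of length 2.49 Å in the transition state. The forecast of 2.58 Å for C1-Br7 is 0.09 Å longer than the calculated value.

I move to the forming bond. The product has N6-C1 at 1.51 Å at the product end. The saddle point has N6-C1 of length 2.05 Å at the transition state. The forecast of 2.05 Å for N6-C1 is exactly the calculated value. The potential stands in for ωB97M-V/def2-TZVPD.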